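`C[N+:9](C)([O-:3])[CH2:2]/[CH:6]=[CH:7]/c1ccc(Br)cc1`

Notes to self on this one. N9 bears the formal plus charge and carries two methyl groups, O3 and the methylene carbon C2. O3 is bonded to N9 alone and bears the formal minus charge. C2 is joined to C6, and C6 and C7 share a double bond, drawn trans. C7 carries the para-bromophenyl group; the bromine stands para on that ring and takes no part in the bond changes.

The step as drawn: `C[N+:9](C)([O-:3])[CH2:2]/[CH:6]=[CH:7]/c1ccc(Br)cc1>>C[N:9](C)[O:3][C@H:7](c1ccc(Br)cc1)[CH:6]=[CH2:2]`.

Walk along the chain from O3: N9, C2, C6, C7. O3 ends up on C7, the carbon at the far end of that chain, the one that holds the ring. C7-O3 forms. C2-N9 breaks, so the methylene end is no longer tied to nitrogen. C7-C6 drops to a single bond, and C6-C2 rises to a double bond. With curved arrows: one electron pair goes from O3 to C7, the pair of the double bond goes to the space between C6 and C2, and the pair of the bond from C2 to N9 ends on N9. That makes three arrows. O3 keeps its bond to N9, and the two methyl groups stay where they are. The formal charges on N9 and O3 are gone in the product. In the reactant the double bond is attached directly to the ring; in the product C7 stands between the ring and the double bond. C7 now holds four different groups: hydrogen, O3, the para-bromophenyl group and the new vinyl group. All of this is one step, from one minimum to the other across one saddle point.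

No structure was relaxed in a solvent: each number there rests on single points at the gas-phase geometries and is set against the gas phase; energies are electronic, at B3LYP-D3(BJ)/def2-SVP, the barrier counted from the minimum at the reactant end of the path; 0.5 kcal/mol or less counts as about the same. The calculation gives the step a barrier of 9.2 kcal/mol in the gas phase. With the conductor-like model, acetonitrile raises the barrier by 4.7 kcal/mol; toluene raises it by 2.5 kcal/mol. With SMD, acetonitrile raises the barrier by 3.7 kcal/mol; toluene raises it by 1.9 kcal/mol. Between the conductor-like model and SMD the barrier differs most for acetonitrile: by 1.0 kcal/mol, SMD's being the lower. Charges are IAO charges. The labelled atoms are O3, N9, the methylene carbon C2 and the alkene carbons C6 and C7: at them C7-O3 forms, C2-N9 breaks, C7-C6 drops to a single bond and C6-C2 rises to a double bond. Signs aside, the labelled atoms bear 0.35 e less charge at the transition state than at the reactant end of the path. Of every 100 steps computed alike whose labelled atoms bear over 0.10 e less charge, signs aside, at the transition state, acetonitrile in the conductor-like model lowers the barrier in 31, leaves it about the same in 35 and raises it in 34: this step is one of the 34 with the higher barrier; in SMD acetonitrile raises this step's barrier. For steps of this kind the more reliable ωB97M-V/def2-TZVP puts the gas-phase barrier about 11 kcal/mol higher than B3LYP-D3(BJ)/def2-SVP does, which would make it about 20 kcal/mol for this step.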